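Which bonds change in the step `[H]/N=[C:6](\C#N)[C:9](=[O:7])[N:3](C)O>>[O+:7]#[C-:9].[H]/N=[C:6](\C#N)[N:3](C)O`, and what is its barrier? C6 is an imine carbon: it holds a double bond to a nitrogen that bears hydrogen, and it holds a cyano group. C9, its neighbour, is a carbonyl carbon with a double bond to O7. N3, the other neighbour of C9, is the nitrogen of that amide, and it bears a methyl group and a hydroxy group. The whole reactant is a neutral open chain. The steps of its class are taken from two public data sets and computed anew: those in which the same pattern of bonds between the same elements forms, breaks and changes in order.

One molecule, `[H]/N=[C:6](\C#N)[C:9](=[O:7])[N:3](C)O`, stands on the left of the arrow, and two molecules, `[C-:9]#[O+:7]` and `[H]/N=[C:6](\C#N)[N:3](C)O`, stand on the right. In the reactant the carbonyl unit of C9 and O7 stands between C6 and N3, joined to each of them by a single bond. Both of these bonds are lost: C9-C6 breaks and N3-C9 breaks. One new bond forms, N3-C6, between the two atoms that held C9 between them. C9-O7 is drawn as a double bond in the reactant and as a triple bond in carbon monoxide, where O7 carries a formal plus charge and C9 a formal minus charge. In the other product C6 bears the imine nitrogen, the cyano group and N3, while N3 bears the methyl group, the hydroxy group and C6. The imine nitrogen, the cyano group, the methyl group and the hydroxy group take no part in the bond changes. At the saddle point N3, C6 and C9 form a ring of three atoms, and C9-O7 lies outside that ring.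

Gas phase, electronic energies, barriers from the minimum at the reactant end of the path; the geometries come from B3LYP-D3(BJ)/def2-SVP. 71.1 kcal/mol at M06-2X/def2-TZVP, 71.1 kcal/mol at ωB97M-V/def2-TZVP: this step's barrier moves by 0.0 kcal/mol between the two. Of its class 58 steps are computed alike: for them that move has a median of +0.1 kcal/mol, and eight of ten lie between -0.9 kcal/mol and +0.8 kcal/mol: this step lies inside that span. Between M06-2X/def2-TZVP and ωB97M-V/def2-TZVP the class's median move is small, +0.1 kcal/mol: on a next step of this class computed alike it is the allowance that counts: 1.0 kcal/mol around the barrier at M06-2X/def2-TZVP with the median added, as in eight of ten or more of these steps. On this step itself 71.1 kcal/mol with the median added gives 71.2 kcal/mol, 0.1 kcal/mol from the 71.1 kcal/mol at ωB97M-V/def2-TZVP: within that allowance; with nothing added the two barriers lie 0.0 kcal/mol apart; this step is one of the 58 steps counted.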